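Here is the drawing: `O=S(=O)(C(F)F)[N:3]=[S@@:8](c1ccccc1)[CH2:5][CH3:4]>>[CH2:4]=[CH2:5].O=S(=O)(C(F)F)[NH:3][S:8]c1ccccc1`. The forecaster thought of the nitrogen at once. It reasoned that N3 would act as an internal base. The step drawn here, read from left to right, is a syn elimination of a sulfilimine over five centres, the nitrogen taking the beta hydrogen, giving an alkene and a sulfenamide.

I commit to the atoms next. C4 carries H4. C5 is bonded to S8. S8 also carries the phenyl group and is bonded to N3. N3 carries the difluoromethylsulfonyl group. H4-N3 forms. H4-C4 and C5-S8 break. C4-C5 rises to a double bond, and N3-S8 drops to a single bond.

Now the height of the barrier, as seen from the structures alone. The forecaster thought the sulfonyl group would lower the basicity of N3 by withdrawing electrons. That should make the transfer of H4 to N3 less favourable. The forecaster judged the phenyl group to be a help, since sulfur should then be a good leaving group. The forecaster argued that the plain ethyl chain would give the forming double bond no extra stabilization. It assumed H4 would have no acidifying neighbour. The forecaster concluded that these effects would pull in opposite directions. It guessed one figure for the barrier from them.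

Then the saddle point. The forecaster pictured H4 roughly midway between C4 and N3. It guessed a length for each of the two bonds to H4. It expected C5-S8 to be considerably elongated. The forecaster reasoned that the step would be slightly exothermic and that the bonds would be about midway between made and broken. It expected a central transition state on those two counts.

I turn to the calculation and fix the terms. Unless the sentence names something else, read every energy as electronic energy with zero-point energy at ωB97M-V/def2-TZVP on geometries from B3LYP-D3(BJ)/def2-SVP in the gas phase and every barrier as measured from the minimum at the reactant end of the path. I take one quantity at a time.

How high is the climb? The calculation gives a barrier that comes to 31.0 kcal/mol in electronic energy with zero-point energy above the minimum at the reactant end of the path at ωB97M-V/def2-TZVP//B3LYP-D3(BJ)/def2-SVP in the gas phase. The blind forecast of 27.0 kcal/mol for the barrier in electronic energy with zero-point energy above the minimum at the reactant end of the path at ωB97M-V/def2-TZVP//B3LYP-D3(BJ)/def2-SVP in the gas phase lies 4.0 kcal/mol under the calculated value. The overall balance of the step is a reaction energy of 2.8 kcal/mol in electronic energy with zero-point energy between the minima at the two ends of the path at ωB97M-V/def2-TZVP//B3LYP-D3(BJ)/def2-SVP in the gas phase. The forecaster's guess of a slightly exothermic step does not hold at this level: between these minima the step runs uphill.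

Next, the carbon side of the moving hydrogen. The path opens with H4-C4 at 1.10 Å at the reactant end of the path. The saddle point has H4-C4 at 1.29 Å at the transition state. The forecast of 1.35 Å for H4-C4 is 0.06 Å longer than the calculated value and counts as a hit.

Now the nitrogen side. The path closes with H4-N3 at 1.03 Å at the product end of the path. At the saddle point I find H4-N3 at 1.42 Å at the transition state. The forecast of 1.38 Å for H4-N3 is 0.04 Å shorter than the calculated value and counts as a hit.

On the sulfur side I note C5-S8 at 1.85 Å at the reactant end of the path, then C5-S8 at 2.46 Å at the transition state. The four atoms of the syn arrangement give an angle H4-C4-C5-S8 of 0° at the transition state.

Before I read the electrons, I fix one more term. By bond order is meant the Wiberg bond order in the IAO basis, by charge the IAO charge, at B3LYP-D3(BJ)/def2-SVP.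

Where does the charge sit? For sulfur I set a charge of 0.89 e on S8 at the reactant end of the path beside a charge of 0.53 e on S8 at the transition state. For nitrogen the pair is a charge of -0.99 e on N3 at the reactant end of the path and a charge of -0.83 e on N3 at the transition state. For the carbon bonded to sulfur the pair is a charge of -0.33 e on C5 at the reactant end of the path and a charge of -0.21 e on C5 at the transition state.

What do the bonds look like at the saddle point? I read H4-C4 with a bond order of 0.52 and H4-N3 with a bond order of 0.36. The sulfur side has C5-S8 with a bond order of 0.38. The carbon pair shows C4-C5 with a bond order of 1.40. The bond order of C5-S8 at the transition state, 0.38, is smaller than that of H4-C4, 0.52. Along the path H4-C4 and H4-N3 change together.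

How far has each bond come? H4-N3 stands at 42% of its change in bond order at the transition state, and H4-C4 stands at 46% of its change in bond order. H4-C4 and H4-N3 are about equally far along at the transition state. C5-S8 stands at 57% of its change in bond order at the transition state. On average the three forming and breaking bonds stand at 48% of their change in bond order. The calculation adds a synchronicity of 0.92 at the transition state. The path runs in one stage.

Last, the look of the saddle point. The blind forecast that the transition state would be central holds: the transition state is central.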